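`O=Cc1cccc([C:9]#[N+:6][S-:3])c1.C[CH:8]=[CH2:5]>>C[C@@H:8]1[S:3][N:6]=[C:9](c2cccc(C=O)c2)[CH2:5]1`

`O=Cc1cccc([C:9]#[N+:6][S-:3])c1.CO[CH:8]=[CH2:5]>>CO[C@@H:8]1[S:3][N:6]=[C:9](c2cccc(C=O)c2)[CH2:5]1`

The two reactions shown share their class: either one, taken from left to right as drawn, is a 1,3-dipolar cycloaddition of a nitrile sulfide to an alkene.

Same in the methyl member and the methoxy member: the nitrile sulfide on the left-hand side, a benzene ring carrying a formyl group and, meta to it, the chain C9, N6, S3. As drawn, C9 is triple-bonded to N6, N6 carries a formal plus charge, and S3, at the end of the chain, carries a formal minus charge. The second left-hand molecule is an alkene, with C5 as a bare methylene end doubly bonded to C8.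

The right-hand side of each reaction is one molecule, neutral as drawn. Its new ring has five atoms: one sulfur, one nitrogen and three carbons.

Bond changes, the same for both members: C9-C5 forms and S3-C8 forms. C5-C8 drops to a single bond, and C9-N6 drops to a double bond. The formal charges on N6 and S3 are gone on the right.

The one changed group: the methyl member has a methyl group on C8, and the methoxy member has a methoxy group on C8, attached through its oxygen. On the left-hand side this group sits directly on an alkene carbon whose bonds change. On the right-hand side it sits on that same atom, C8, now a ring carbon bonded to S3 and C5.

Lower means further towards the negative; at 1.0 kcal/mol or less apart, two reaction energies are too close to call; structures are not part of the comparison: reactants and products are those of B3LYP-D3(BJ)/def2-SVP, and so are the harmonic frequencies; both reaction energies are defined alike: the difference between the separate, relaxed molecules of the two sides, with the left-hand side subtracted; what is compared throughout is the reaction energy at B3LYP-D3(BJ)/def2-SVP in the gas phase; in the zero-point-corrected energy each molecule's electronic energy is raised by the zero-point energy of its harmonic vibrations.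

In electronic energy, -47.0 kcal/mol is computed as the reaction energy of the methyl member, -44.3 kcal/mol as that of the methoxy member; the two differ by 2.7 kcal/mol, with the methyl member the lower.

The methyl member has a reaction energy of -42.9 kcal/mol in the zero-point-corrected energy, the methoxy member one of -41.0 kcal/mol: the methyl member is lower in reaction energy by 1.9 kcal/mol.

Subtracting the methyl member's reaction energy from the methoxy member's gives the energy of a formal exchange: the methoxy member's reaction forwards, the methyl member's backwards.

Between electronic energy and the zero-point-corrected energy the shifts in reaction energy are +4.1 kcal/mol for the methyl member, +3.3 kcal/mol for the methoxy member; with its sign, the difference is +2.7 kcal/mol before and +1.9 kcal/mol after the change, 0.8 kcal/mol apart.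

For 1,131 pairs from 621 reactions of the class, a reaction energy shifts by 3.9 kcal/mol in the median, a difference by 0.3 kcal/mol (sizes only); eight in ten differences change by 0.7 kcal/mol at most; a lower member can be named in electronic energy in 879 pairs: in the zero-point-corrected energy the same member is lower in 833, the other in none, and the call is too close in 46; this pair was itself counted.

Given a further pair from this class, estimate the difference in the zero-point-corrected energy by the one in electronic energy; eight times out of ten the two lie within 0.7 kcal/mol; the lower member stays the lower in 833 of 879 pairs that can be ranked; one reaction energy alone shifts by 3.9 kcal/mol in the median, at least double the 0.3 kcal/mol of a difference; the 0.7 kcal/mol reflects how the differences scatter, not how accurate the harmonic treatment is.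

In this pair the difference changes by 0.8 kcal/mol, outside the rule's 0.7 kcal/mol; and the methyl member keeps the lower reaction energy from electronic energy to the zero-point-corrected energy.

How often such an estimate holds was counted on some computed cases of the class; for further cases it may hold less often.

For steps of this kind the more reliable ωB97M-V/def2-TZVP puts the electronic reaction energy about 8 kcal/mol lower than B3LYP-D3(BJ)/def2-SVP does.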